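A ring of eight reacting atoms stands at the saddle point of this step, and the reaction itself has to be on the table before anything is said of that ring: `O=[C:4]=[O:8].C[C:5]1([CH3:3])[N:2]=[C:7]1[OH:1]>>O=[C:4]([OH:8])[OH:1].C[C:5]([C:7]#[N:2])=[CH2:3]`.

What can be read off the structures? On the left stand carbon dioxide and a molecule built on a ring of three atoms, C5, N2 and C7. C7 carries the hydroxyl oxygen O1, and C5 carries two methyl groups, one of them the carbon C3 with its hydrogen H3. On the right stand carbonic acid and a molecule with a cyano group and a methylene end on C5. C4-O1 and O8-H3 form, while C3-H3, C5-N2 and C7-O1 break. C4-O8 drops to a single bond, C5-C3 rises to a double bond, and C7-N2 rises to a triple bond.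

What has to be known next? The saddle point and the minima on both sides were optimised at B3LYP-D3(BJ)/def2-SVP, and each other level here is a single point on those geometries. Two questions stay open. How far does the barrier differ from level to level, and in which direction for each? And what are the barriers themselves, once each is named with its level? What follows is electronic energy at B3LYP-D3(BJ)/def2-SVP in the gas phase wherever nothing else is named, with each barrier counted from the separated molecules.

What does the first single point do to the barrier? In the calculation, set against B3LYP-D3(BJ)/def2-SVP, B3LYP/def2-SVP//B3LYP-D3(BJ)/def2-SVP raises the barrier, counted from the separated molecules, by 4.3 kcal/mol, both in electronic energy in the gas phase. And the second single point? Here the calculation finds that set against B3LYP-D3(BJ)/def2-SVP, M06-2X/def2-TZVP//B3LYP-D3(BJ)/def2-SVP raises the barrier, counted from the separated molecules, by 12.5 kcal/mol, both in electronic energy in the gas phase. And the third? By the computed energies, set against B3LYP-D3(BJ)/def2-SVP, ωB97M-V/def2-TZVP//B3LYP-D3(BJ)/def2-SVP raises the barrier, counted from the separated molecules, by 8.8 kcal/mol, both in electronic energy in the gas phase.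

A shift alone leaves the absolute number open, and a sceptic asks for that too. How high is the saddle point above the separated molecules, level by level? The calculation gives the step a 53.0 kcal/mol barrier in electronic energy above the separated molecules at B3LYP-D3(BJ)/def2-SVP in the gas phase. Next comes a 57.3 kcal/mol barrier in electronic energy above the separated molecules at B3LYP/def2-SVP//B3LYP-D3(BJ)/def2-SVP in the gas phase. Then stands a 65.5 kcal/mol barrier in electronic energy above the separated molecules at M06-2X/def2-TZVP//B3LYP-D3(BJ)/def2-SVP in the gas phase. Last in this order is a 61.8 kcal/mol barrier in electronic energy above the separated molecules at ωB97M-V/def2-TZVP//B3LYP-D3(BJ)/def2-SVP in the gas phase.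

Each of these numbers belongs to its level, and a reader who meets one of them alone has to ask which level stands behind it. The same care applies to the two ends of the reaction. What energy lies between the two sides? The calculation has a reaction energy in electronic energy between the separate, relaxed molecules of the two sides at B3LYP-D3(BJ)/def2-SVP in the gas phase that comes to -12.5 kcal/mol. Next comes a reaction energy in electronic energy between the separate, relaxed molecules of the two sides at B3LYP/def2-SVP//B3LYP-D3(BJ)/def2-SVP in the gas phase that comes to -13.1 kcal/mol. Beside it stands a reaction energy in electronic energy between the separate, relaxed molecules of the two sides at M06-2X/def2-TZVP//B3LYP-D3(BJ)/def2-SVP in the gas phase that comes to -14.1 kcal/mol. Then comes a reaction energy in electronic energy between the separate, relaxed molecules of the two sides at ωB97M-V/def2-TZVP//B3LYP-D3(BJ)/def2-SVP in the gas phase that comes to -13.7 kcal/mol.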